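In `C/[N+:9]([CH2-:5])=[CH:1]\[C:7](C)=O` an acetyl group sits on C1, joined through its carbonyl carbon C7, and C1 itself carries one hydrogen. The neighbouring N9 bears a formal positive charge, a methyl group and the methylene end C5, which bears the formal negative charge. In `C1COC([C:3]#[CH:2])O1` a dioxolane ring sits on the alkyne carbon C3, and the other alkyne carbon, C2, carries a hydrogen. The two molecules combine to `C[N:9]1[CH2:5][CH:2]=[C:3](C2OCCO2)[C@H:1]1[C:7](C)=O`. That structure holds a five-membered ring with one nitrogen atom in it. The acetyl group remains on C1, the dioxolane ring on C3 and the methyl group on N9. Two new bonds are drawn, C1-C3 and C5-C2, and C3-C2 is drawn triple on the left and double on the right, while C1-N9 goes from double to single. The step drawn here, read from left to right, is a 1,3-dipolar cycloaddition of an azomethine ylide to an alkyne.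

Here the level is B3LYP-D3(BJ)/def2-SVP in the gas phase, energies are told in electronic energy and a barrier is measured from the complex of the two partners, save where something else is named. Bond orders are Wiberg bond orders in the IAO basis. The atoms to look at along the path are C1 facing C3 and C5 facing C2. In the calculation, the point at 3% of the stretch of the path in which the bonds change has an electronic energy at B3LYP-D3(BJ)/def2-SVP in the gas phase of 3.2 kcal/mol above the complex of the two partners, with 2.84 Å for C1-C3 (bond order 0.05), 2.74 Å for C5-C2 (0.07).

How high is the climb from the complex to the saddle point? The calculation gives a barrier of 6.4 kcal/mol in electronic energy above the complex of the two partners at B3LYP-D3(BJ)/def2-SVP in the gas phase, beside a barrier of 7.9 kcal/mol in electronic energy above the complex of the two partners at ωB97M-V/def2-TZVP//B3LYP-D3(BJ)/def2-SVP in the gas phase.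

Where does the transition state lie along the stretch? 31% of the stretch of the path in which the bonds change lies before the transition state.

How far have the forming bonds come at that saddle point? Early or late is judged here by the bond orders: on average the two forming bonds have come 22% of their way at the transition state (early under 40%, late over 60%), which makes it early; the place on the way, in per cent of the stretch, is a second measure. The transition state has the s-cis shape: the oxygen of the carbonyl group on C1 stands on the same side of its bond to C1 as the double bond C1-N9. Along the path the bonds change in one stage.

Toward the close of the stretch, the atoms to look at are once more C1 and C3, then C5 and C2. The computed path has it that the point at 97% of the stretch of the path in which the bonds change has an electronic energy at B3LYP-D3(BJ)/def2-SVP in the gas phase of 44.3 kcal/mol below the complex of the two partners, with 1.67 Å for C1-C3 (bond order 0.89), 1.54 Å for C5-C2 (0.99). At 97% of that stretch the path is not yet at its end: the energy there lies 20.6 kcal/mol above the minimum at the product end of the path. Across the whole step the calculation finds a -64.9 kcal/mol reaction energy in electronic energy between the minima at the two ends of the path at B3LYP-D3(BJ)/def2-SVP in the gas phase.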